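A: The drawing is `COc1cccc([C:6]#[N+:1][CH-:7]/[CH:4]=[CH:8]\[CH3:5])c1>>COc1cccc(/[CH:6]=[N:1]/[CH:7]=[CH:4]\[CH:8]=[CH2:5])c1`. C6 carries a phenyl ring with a methoxy group meta to it, and C6 is triply bonded to N1. At the other end of the chain, C5 is a methyl carbon on C8, and C8 is double-bonded to C4.

B: What lies between those two ends?

A: N1 bears the formal positive charge and C7, next to it, the formal negative one. C7 is joined to C4, so the chain runs from N1 through C7, C4 and C8 to C5.

B: Which bonds have to change?

A: The H5-C5 bond breaks and the H5-C6 bond forms. C5-C8 rises to a double bond, C8-C4 drops to a single bond, C4-C7 rises to a double bond, and C6-N1 drops from a triple to a double bond.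

A: As drawn, from left to right, this step is a [1,6] shift of hydrogen from a methyl group, cis to the dipole on the far carbon of the vinyl group, to the nitrile carbon of a C-vinyl nitrile ylide, giving a 2-azatriene.

B: How high is the saddle point, and does the number depend on the kind of energy quoted?

A: What follows is electronic energy at ωB97M-V/def2-TZVP on geometries from B3LYP-D3(BJ)/def2-SVP in the gas phase, with each barrier counted from the reactant at its lowest located minimum, wherever nothing else is named. The step has a barrier that comes to 14.2 kcal/mol above the reactant at its lowest located minimum, in electronic energy at ωB97M-V/def2-TZVP//B3LYP-D3(BJ)/def2-SVP in the gas phase.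

B: Now include zero-point energy.

A: That version of the step has a barrier that comes to 12.2 kcal/mol above the reactant at its lowest located minimum, in electronic energy with zero-point energy at ωB97M-V/def2-TZVP//B3LYP-D3(BJ)/def2-SVP in the gas phase.

B: And enthalpy?

A: The calculation finds a barrier that comes to 11.2 kcal/mol above the reactant at its lowest located minimum, in enthalpy at ωB97M-V/def2-TZVP//B3LYP-D3(BJ)/def2-SVP in the gas phase.

B: Next, harmonic free energy.

A: The step shows a barrier that comes to 14.2 kcal/mol above the reactant at its lowest located minimum, in free energy (harmonic, 1 atm) at ωB97M-V/def2-TZVP//B3LYP-D3(BJ)/def2-SVP in the gas phase.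

B: What does the treatment of low modes after Grimme do?

A: It places each vibration's entropy between that of a harmonic oscillator and that of a free rotor, the softer vibrations lying closer to the rotor, while zero-point energy and enthalpy stay harmonic. Treated that way, the step has a barrier that comes to 13.6 kcal/mol above the reactant at its lowest located minimum, in free energy (low modes after Grimme, 1 atm) at ωB97M-V/def2-TZVP//B3LYP-D3(BJ)/def2-SVP in the gas phase.

B: And with the other standard state?

A: The harmonic treatment has a barrier that comes to 14.2 kcal/mol above the reactant at its lowest located minimum, in free energy (harmonic, 1 M) at ωB97M-V/def2-TZVP//B3LYP-D3(BJ)/def2-SVP in the gas phase. The treatment after Grimme has a barrier that comes to 13.6 kcal/mol above the reactant at its lowest located minimum, in free energy (low modes after Grimme, 1 M) at ωB97M-V/def2-TZVP//B3LYP-D3(BJ)/def2-SVP in the gas phase.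

B: Where does the step lead?

A: The step has a reaction energy of -25.5 kcal/mol between the minima at the two ends of the path, in electronic energy at ωB97M-V/def2-TZVP//B3LYP-D3(BJ)/def2-SVP in the gas phase. The calculation also has a reaction energy of -20.0 kcal/mol between the minima at the two ends of the path, in electronic energy at B3LYP-D3(BJ)/def2-SVP in the gas phase.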